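`N#Cc1ccc(/[CH:7]=[CH:9]/[O:2][CH2:4][CH:3]=[CH2:1])cc1`

Six atoms make up the ring in which the bonds change: C7, C9, O2, C4, C3 and C1, five carbons and one oxygen, and at the transition state this ring has the shape of a boat. To see how it arises, start with the drawn substrate, `N#Cc1ccc(/[CH:7]=[CH:9]/[O:2][CH2:4][CH:3]=[CH2:1])cc1`. It is an ether, and its reacting atoms lie along one open chain. A benzene ring carries a cyano group, and para to that group it carries C7. C7 bears one hydrogen and is double-bonded to C9, with the benzene ring and O2 drawn trans across that double bond. C9 bears one hydrogen and is bonded to O2. The oxygen links C9 to C4, a methylene carbon. C4 is bonded to C3, which bears one hydrogen and is double-bonded to C1, a methylene end. The chain therefore runs from C7 to C1, and these two carbons are not yet bonded to each other.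

In this one step, C7-C1 forms and joins the two ends of the chain, while O2-C4, the central bond of the chain, breaks. In the same step, C9-O2 rises to a double bond, C4-C3 rises to a double bond, C7-C9 drops to a single bond and C3-C1 drops to a single bond.

The product, `N#Cc1ccc([C@H:7]([CH2:1][CH:3]=[CH2:4])[CH:9]=[O:2])cc1`, is an aldehyde, with C9 as its carbonyl carbon and O2 as its carbonyl oxygen. The benzene ring stays on C7 and the cyano group stays on the benzene ring. C7 now holds four different groups: the benzene ring, the aldehyde carbon C9, the methylene carbon C1 and one hydrogen. It is drawn as a single stereocentre. From C1 the chain continues to C3 and ends at C4, now the methylene end of a new carbon-carbon double bond. Apart from the benzene ring on C7, the six ring atoms carry only hydrogens.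

54 reactions that we have computed ourselves make up a card of this reaction's class: each, as drawn, a Claisen-type [3,3]-sigmatropic rearrangement of an allyl vinyl or allyl aryl ether, sulfide or amine, each with a path that joins its two ends; all of them are computed here along the path that passes through a boat-shaped saddle point, start from a 1-substituted allyl vinyl ether, and vary in the (E) group on the end carbon of the vinyl part. At ωB97M-V/def2-TZVP//B3LYP-D3(BJ)/def2-SVP in the gas phase, all energies are electronic; a barrier counts from the minimum at the reactant end of the path. On the card the middle eight tenths of the barriers run from 34.3 kcal/mol to 37.4 kcal/mol, around a median of 36.1 kcal/mol. Tried on its own members, each left out in turn, the median of the others misses the calculated barrier by 0.9 kcal/mol on the mean; 94% of these estimates lie within two kcal/mol. The card's estimate for this reaction, made without it, comes to 36.1 kcal/mol. Computed for this reaction itself, the barrier is 36.0 kcal/mol. This barrier lies inside the span in which eight of ten of the card's barriers lie. The estimate came out 0.1 kcal/mol too high, a miss smaller than the card's mean error of 0.9 kcal/mol. At the saddle point, for C7-C1 the card's middle eight tenths run from 2.41 Å to 2.51 Å, the card's estimate is 2.45 Å, the calculated length 2.46 Å; for O2-C4 the card's middle eight tenths run from 1.98 Å to 2.04 Å, the card's estimate is 2.01 Å, the calculated length 2.03 Å. As judged by how far its bonds have changed, the saddle point is central.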